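`N#[C:2][C:5](=[O:8])[C:1](=O)ON`

The reacting atoms lie along one unbranched carbon chain: the ketone carbon C5 bears O8 through a double bond and is bonded to C2, the carbon of a cyano group, and to C1, a carbonyl carbon whose second oxygen carries an amino group, which makes that end an ester of hydroxylamine joined through oxygen: `N#[C:2][C:5](=[O:8])[C:1](=O)ON>>[O+:8]#[C-:5].N#[C:2][C:1](=O)ON`. Sorted by what happens to the bonds, this step stands with steps that start from one molecule, from two public data sets, recomputed alike, in which likewise a carbon-carbon bond forms, two carbon-carbon bonds break and a carbon-oxygen double bond becomes a triple bond. The class takes in which changing bonds share an atom and leaves out all else in a structure; in size the members go up to 10 non-hydrogen atoms. The reactant has eight non-hydrogen atoms, no ring and no formal charge as drawn, and C5 carries no hydrogen. One molecule gives two, of two and six non-hydrogen atoms. C5-C1 breaks and C5-C2 breaks, which takes C5 and O8 out of the chain. C1-C2 forms in the same step, and C5-O8 rises to a triple bond. The smaller product is carbon monoxide, `[C-:5]#[O+:8]`, drawn with a positive formal charge on O8 and a negative one on C5. In the other product, `N#[C:2][C:1](=O)ON`, the new C1-C2 bond places the cyano group directly on the carbonyl carbon C1. The geometries come from B3LYP-D3(BJ)/def2-SVP; the barriers, electronic energies in the gas phase, count from the minimum at the reactant end of the path. This step's barrier reads 68.4 kcal/mol at B3LYP/def2-SVP and 68.2 kcal/mol at B3LYP-D3(BJ)/def2-SVP, a move by -0.2 kcal/mol. Its class, 37 steps computed alike, has a median of -0.8 kcal/mol for that change, with eight of ten from -1.5 kcal/mol to 0.0 kcal/mol: this step lies inside that span. The barrier at B3LYP/def2-SVP with the class's median added came within 0.8 kcal/mol of the barrier at B3LYP-D3(BJ)/def2-SVP in eight of ten or more of these steps: allow for as much on a next step of the class. If nothing is added, this step's barrier at B3LYP/def2-SVP is 0.2 kcal/mol off the one at B3LYP-D3(BJ)/def2-SVP; adding the median gives 67.6 kcal/mol and leaves 0.6 kcal/mol: within the allowance; here the barrier at B3LYP/def2-SVP taken as it is lies nearer than the sum. This step belongs to the 37 steps counted.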